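Which bonds have to be made and which broken, atom label by atom label, in `[H]/[N:1]=[CH:5]/CO.C[CH:2](C)[CH2:8][NH2:6]>>C[CH:2](C)[CH:5](CO)[NH2:1].[NH:6]=[CH2:8]`?

The steps of its class are taken from two public data sets and computed anew: those in which the same pattern of bonds between the same elements forms, breaks and changes in order.

Two bonds form, C2-C5 and H6-N1. Two bonds break, C2-C8 and N6-H6. C5-N1 drops to a single bond, and C8-N6 rises to a double bond.

What are the two molecules that meet here? One is an imine, drawn with a double bond between C5 and N1. N1 bears one hydrogen. C5 bears one hydrogen and a hydroxymethyl group. The other is a primary amine. N6 bears H6, a second hydrogen and C8. C8 is a methylene carbon bonded to N6 and C2. C2 bears two methyl groups and one hydrogen.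

What else stands at the reacting atoms? The hydroxyl group sits on the carbon next to C5, and none of its bonds changes. The two methyl groups on C2 keep their bonds as well. Neither molecule carries a formal charge, and neither contains a ring as drawn.

How are the reacting atoms linked at the saddle point? They form a ring of six atoms, running C2, C5, N1, H6, N6, C8 and back to C2.

What comes out of the step? Two molecules again. In the amino alcohol, C5 now bears an isopropyl group through C2, and N1 is an amino nitrogen bearing the former H6 and one further hydrogen. The other product is methanimine, with C8 as a methylene end and N6 bearing one hydrogen.

Barriers from the separated molecules, in electronic energy, in the gas phase, on geometries optimised at B3LYP-D3(BJ)/def2-SVP.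

From B3LYP/def2-SVP to B3LYP-D3(BJ)/def2-SVP this step's barrier goes from 75.4 kcal/mol to 66.2 kcal/mol: by -9.2 kcal/mol.

Among the 88 steps of its class computed alike the median move is -7.2 kcal/mol; between -8.4 kcal/mol and -5.7 kcal/mol lie eight of ten: this step lies under the lower end of that span.

What to allow for on a next step of this class computed alike: 1.5 kcal/mol around the barrier at B3LYP/def2-SVP with the class's median added, as in eight of ten or more of these steps.

This step's own sum, 68.2 kcal/mol, misses its barrier at B3LYP-D3(BJ)/def2-SVP by 2.0 kcal/mol: more than the allowance; without the median added the miss is 9.2 kcal/mol; this step is one of the 88 steps counted.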